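`[F:7][C:6][F:9].CC(C)(Cl)[C:5]#[CH:3]`

Start with C6-C3 and C6-C5, the two bonds that have to be made in this reaction: `[F:7][C:6][F:9].CC(C)(Cl)[C:5]#[CH:3]>>CC(C)(Cl)[C:5]1=[CH:3][C@@:6]1([F:7])[F:9]`.

The step drawn here, read from left to right, is an addition of a singlet carbene to an alkyne (a cyclopropene forms).

What are you looking at on the left? One partner is difluorocarbene, `[F:7][C:6][F:9]`, whose carbon C6 is bonded to F7 and F9 and to nothing else. The other is a terminal alkyne, `[CH:3]#[C:5]C(C)(C)Cl`: C3 carries a hydrogen, and C5 carries a carbon that bears a chlorine and two methyl groups. And on the right? The product, `CC(C)(Cl)[C:5]1=[CH:3][C:6]1([F:7])[F:9]`, is a cyclopropene, a ring of three carbons. Which bond is gone, then? None is: you find C3-C5 as a triple bond on the left and as a double bond on the right, and C6 is the ring carbon that carries both fluorines.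

The comparison is of electronic energies in the gas phase; both levels are run on one set of geometries, from B3LYP-D3(BJ)/def2-SVP; each reaction energy is taken between the separate, relaxed molecules of the two sides. The reaction energy of this step is -55.4 kcal/mol at M06-2X/def2-TZVP, -52.0 kcal/mol at ωB97M-V/def2-TZVP; that is a shift of +3.4 kcal/mol. Among the 239 steps counted for this class, the shift has a median of +2.7 kcal/mol, eight of ten from +1.9 kcal/mol to +3.4 kcal/mol; this step is among those counted and lies at the upper end of that span. Given a further step of the class, the reaction energy at ωB97M-V/def2-TZVP is estimated as the one at M06-2X/def2-TZVP plus 2.7 kcal/mol, usually to within 0.8 kcal/mol (how far the span above reaches from its median); what the margin covers is the shift's spread among the counted steps, not the error of either level. This step by the rule: -55.4 kcal/mol plus 2.7 kcal/mol comes to -52.7 kcal/mol, against -52.0 kcal/mol at ωB97M-V/def2-TZVP; the difference, 0.7 kcal/mol, is inside the margin.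

How often such an estimate holds was counted on some computed cases of the class; for further cases it may hold less often.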